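In the thiosulfinate `CC(C)[S@:6](=[O:8])[S:1][CH2:3]c1cccc(C#N)c1`, S6 carries an isopropyl group, the doubly bonded oxygen O8 and a second sulfur, S1, and it is drawn as a stereocentre. S1 has two neighbours, S6 and C3. C3 is a methylene carbon that bears H3, a second hydrogen and a phenyl ring with a cyano group meta to C3. No formal charge is drawn on any atom of the reactant or of the products. The reaction as drawn is `CC(C)[S@:6](=[O:8])[S:1][CH2:3]c1cccc(C#N)c1>>CC(C)[S:6][OH:8].N#Cc1cccc([CH:3]=[S:1])c1`. The step drawn here, read from left to right, is a syn elimination of a thiosulfinate over five centres, giving a thiocarbonyl compound and a sulfenic acid.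

The chain of heavy atoms that takes part runs O8, S6, S1, C3, and H3 on C3 is the hydrogen that reaches O8 at the other end of that chain. The H3-C3 bond breaks and the H3-O8 bond forms, which makes O8 the hydroxyl oxygen of the sulfenic acid `CC(C)[S:6][OH:8]`, where it is singly bonded to S6. The S1-S6 bond breaks, and this parts the molecule into two fragments. S6 then has just two neighbours, the isopropyl carbon and O8, and it is no longer a stereocentre. C3-S1 rises to a double bond in the thiocarbonyl compound `N#Cc1cccc([CH:3]=[S:1])c1`, where C3 bears one hydrogen and the cyano-substituted ring, and S1 has C3 as its sole neighbour.

On geometries from B3LYP-D3(BJ)/def2-SVP throughout: electronic energies in the gas phase, with barriers from the reactant at its lowest located minimum. +2.2 kcal/mol: by so much this step's barrier moves from M06-2X/def2-TZVP, 23.1 kcal/mol, to ωB97M-V/def2-TZVP, 25.3 kcal/mol. The moves of 96 steps computed alike in its class have the median +2.1 kcal/mol; eight of ten are found in the span from +1.8 kcal/mol to +2.2 kcal/mol: this step lies at the upper edge of that span. On a next step computed alike the M06-2X/def2-TZVP barrier and the class's median together estimate the barrier that ωB97M-V/def2-TZVP would give, allowance 0.3 kcal/mol: eight of ten or more of the steps counted came within the allowance. By themselves this step's two barriers differ by 2.2 kcal/mol; the median puts the sum at 25.2 kcal/mol, a distance of 0.1 kcal/mol: within the allowance. This step does not belong to the 96 steps counted.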